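`[O:7]=[C:2]([N:8]([CH3:6])[c:3]1[cH:4]cccc1OC1CCC1)[C@H:5]1N(Cc2c(ccc(c2)Cl)Cl)CC[CH2:1]1`

A dichlorobenzene ring is joined through a methylene group to the nitrogen of a pyrrolidine ring, and C5 of that pyrrolidine carries the carbonyl carbon C2. C2 bears O7 and the amide nitrogen N8, which holds methyl C6 and, through C3, a benzene ring. The ring carbon beside C3 carries an oxygen that leads on to a cyclobutane ring. The structure is `[O:7]=[C:2]([N:8]([CH3:6])[c:3]1[cH:4]cccc1OC1CCC1)[C@H:5]1N(Cc2c(ccc(c2)Cl)Cl)CC[CH2:1]1`. The moving part is C2-N8, the bond between the carbonyl carbon and the amide nitrogen. The motion is a rotation around the carbon-nitrogen bond of an N-aryl amide. The atoms to follow are O7 on C2, and C3 and C6 on N8. The origin of both energies and geometries is OrbMol v2, which is a neural network potential.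

A forecaster was given a note on the starting form, the drawing and the kind of step, and no number. It reasoned that turning C2-N8 would cost the overlap between the nitrogen lone pair and the carbonyl, a fairly high price in a tertiary amide, yet the aryl ring's competition for that lone pair, the gas phase offering no stabilisation to the polar ground state, and the crowding at C5 all pulled the barrier down. In its view, the starting form held the ortho-substituted aryl ring almost perpendicular to the amide plane beside O7, with C6 pressed against C5, and the oxygen lone pairs repelled the electron-rich ring face, an effect worsened by the alkoxy group. The final form, with C6 beside O7 and the ring facing C5, looked like the usual choice of anilides bearing a methyl on nitrogen, with added dispersion contact to the pyrrolidine and the dichlorobenzyl group, though crowding at C5 took back part of the gain. It therefore expected the end to lie moderately below the start, and a modest climb from that less stable start. At the saddle it pictured the lone pair out of overlap with the carbonyl, a partly pyramidal nitrogen, a stretched C2-N8 and some relief of the strain.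

The energies come first. Values are gas-phase electronic energy, counted from the first minimum. The calculation yields a 14.9 kcal/mol barrier. The barrier rests on a single starting conformer. The end lies 5.1 kcal/mol below the start. The profile also holds a return barrier of 20.0 kcal/mol. On the barrier the forecaster named 14.0 kcal/mol, which is 0.9 kcal/mol too low. The guess for end minus start, -2.0 kcal/mol, proved 3.1 kcal/mol too high. OrbMol v2 imitates ωB97M-V in def2-TZVPD.

The geometry follows. C3 and C6 trade places: C3 is on the side of O7 in the starting form, C6 in the final form. The dihedral angle O7-C2-N8-C6 runs from about -175° in the starting form to 75° at the top of the barrier and to about 5° in the final form. The torsion O7-C2-N8-C3 is about -10° in the starting form, -62° at the top of the barrier and about -160° in the final form. At the top of the barrier C3 and C6 straddle the carbonyl plane and lean toward O7. C2-N8 goes from 1.37 Å in the starting form to 1.44 Å at the top of the barrier and to 1.37 Å in the final form. The guess of 1.44 Å for the axis at the transition state met the computed value. The sum of the three bond angles at N8 reads about 345° at the top of the barrier, against 358° in the starting form and 358° in the final form. C2-O7 measures 1.20 Å at the top of the barrier, against 1.21 Å in the starting form and 1.22 Å in the final form. The neighbouring groups take part too. C2-C5 turns as well on the way: in the starting form the torsion angle N8-C2-C5-C1 is about -100°, at the top of the barrier -72°, in the final form about -110°. The tilt about N8-C3, counted from flat, moves from about 80° through about 70° at the top of the barrier to about 85°. Only one of the two paths over the top was followed.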